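Which bonds have to be made and broken in `C/[CH:9]=[S+:1]/[O-:8].CC(C)C(=O)[CH:6]=[CH2:2]>>CC(C)C(=O)[C@H:6]1[C@@H:9](C)[S:1][O:8][CH2:2]1`, and what barrier does this step carry? As drawn, from left to right, this step is a 1,3-dipolar cycloaddition of a sulfine (a thiocarbonyl oxide) to an alkene. The bonds to be made are C9-C6 and O8-C2. No pair of atoms bonded in the reactants comes apart. C9-S1 drops to a single bond, and C6-C2 drops to a single bond, while S1-O8 is drawn as a single bond on both sides of the arrow.

The sulfine is a row of three atoms, C9, S1 and O8. C9 carries a methyl group and one hydrogen and is double-bonded to S1. S1 bears the formal positive charge, and O8, at the end of the row, bears the formal negative charge. The other molecule is a ketone whose carbonyl carbon carries an isopropyl group on one side and a vinyl group on the other. In that vinyl group, C6 is bonded to the carbonyl carbon and bears one hydrogen, and C2 is the methylene end. The two ends of the sulfine row meet the two ends of the alkene: C9 bonds to C6, and O8 bonds to C2. S1 forms no new bond and stays between C9 and O8.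

The product is an uncharged five-membered ring of three carbons, one sulfur and one oxygen, with the sulfur and oxygen adjacent. In it, C6 bears the ketone side chain and one hydrogen, C9 bears the methyl group and one hydrogen, and C2 is a ring methylene. C6 and C9 are drawn as stereocentres. On geometries from B3LYP-D3(BJ)/def2-SVP throughout: electronic energies in the gas phase, with barriers from the separated molecules. 2.9 kcal/mol at B3LYP-D3(BJ)/def2-SVP, 14.9 kcal/mol at ωB97M-V/def2-TZVP: this step's barrier moves by +12.0 kcal/mol between the two. The class's own record, 423 steps computed alike: a median move of +11.7 kcal/mol, eight of ten from +10.7 kcal/mol to +12.6 kcal/mol: this step lies inside that span. What to allow for on a next step of this class computed alike: 1.0 kcal/mol around the barrier at B3LYP-D3(BJ)/def2-SVP with the class's median added, as in eight of ten or more of these steps. For this step too the sum came within the allowance: 14.6 kcal/mol, 0.3 kcal/mol from its barrier at ωB97M-V/def2-TZVP.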